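`N#Cc1cccc(-[c:9]2[n:10][n:8][cH:11][n:5][n:1]2)c1.CO[C:3]#[CH:4]`

One group changes, and nothing else. The alkyne carries a methoxy group on C3 in one reaction and a methyl group on C3 in the other. I call these the methoxy member and the methyl member. Here is the methoxy member as drawn: `N#Cc1cccc(-[c:9]2[n:10][n:8][cH:11][n:5][n:1]2)c1.CO[C:3]#[CH:4]>>CO[C:3]1=[CH:4][C@H:11]2[N:8]=[N:10][C@:9]1(c1cccc(C#N)c1)[N:1]=[N:5]2`. The methyl member as drawn: `N#Cc1cccc(-[c:9]2[n:10][n:8][cH:11][n:5][n:1]2)c1.C[C:3]#[CH:4]>>C[C:3]1=[CH:4][C@@H:11]2[N:8]=[N:10][C@@:9]1(c1cccc(C#N)c1)[N:1]=[N:5]2`. The partner in both is `N#Cc1cccc(-c2nncnn2)c1`, with a six-membered ring holding four nitrogens and two carbons. The alkyne is `C#COC` or `C#CC`.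

I read off the new bonds. C9-C3 forms, and C11-C4 forms. That makes two new bonds, both from the alkyne carbons into the ring. N1-N5 rises to a double bond, N10-N8 rises to a double bond, C3-C4 drops from a triple to a double bond, and N1-C9, C9-N10, N5-C11 and N8-C11 go from aromatic to single bonds. So the changed group stands directly on an atom that gains a bond.

I have three questions. How high is each barrier? How far has each new bond come at the transition state? Where does the step end?

Barrier first. I take energies this way: unless something else is named, barriers are counted from the separated molecules and given in electronic energy, in the gas phase, at ωB97M-V/def2-TZVP//B3LYP-D3(BJ)/def2-SVP. I set the two barriers next to each other, and from the methyl member to the methoxy member the barrier in electronic energy above the separated molecules at ωB97M-V/def2-TZVP//B3LYP-D3(BJ)/def2-SVP in the gas phase goes down by 1.5 kcal/mol, from 17.3 kcal/mol to 15.8 kcal/mol.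

Now I go into each transition state. For bond changes I need a yardstick: bond orders are Wiberg bond orders in the IAO basis, at B3LYP-D3(BJ)/def2-SVP. The group stands on C3. The next bond to ask about is C9-C3. How far has it come in each member? In the calculation, the share of its change in bond order that C9-C3 has made at the transition state of the methoxy member, 15%, is smaller than that at the transition state of the methyl member, 22%. Then the other new bond, C11-C4, at the alkyne's other carbon. Which of the two is further along in the methoxy member, and which in the methyl member? At the transition state of the methoxy member, C11-C4 is further along than C9-C3, and C11-C4 is further along than C9-C3 at the transition state of the methyl member.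

Now the shares across the pair. The two members are about the same in the mean share of their change in bond order that the two forming bonds have made and the share of its change in bond order that C11-C4 has made, all at the transition state. I stop on that and move to what differs. How evenly do the two bonds change? The synchronicity at the transition state of the methyl member, 0.71, is larger than that at the transition state of the methoxy member, 0.50. Where on the path do the saddle points sit? The transition state is early in both members.

I turn to the products, `COC1=C[C@H]2N=N[C@]1(c1cccc(C#N)c1)N=N2` and `CC1=C[C@H]2N=N[C@]1(c1cccc(C#N)c1)N=N2`. Where does each step end? The reaction energy in electronic energy between the separate, relaxed molecules of the two sides at ωB97M-V/def2-TZVP//B3LYP-D3(BJ)/def2-SVP in the gas phase for the methoxy member, -46.6 kcal/mol, is lower than that for the methyl member, -37.4 kcal/mol. One more look at the two barriers. The barrier in electronic energy above the separated molecules at B3LYP-D3(BJ)/def2-SVP in the gas phase for the methoxy member, 9.9 kcal/mol, is lower than that for the methyl member, 12.7 kcal/mol.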